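`[CH:5]#[N+:3][O-:2].COc1ccc(C[C:8]#[CH:1])cc1>>COc1ccc(C[c:8]2[cH:5][n:3][o:2][cH:1]2)cc1`

`FC(F)(F)[C:5]#[N+:3][O-:2].COc1ccc(C[C:8]#[CH:1])cc1>>COc1ccc(C[c:8]2[c:5](C(F)(F)F)[n:3][o:2][cH:1]2)cc1`

The pair shown is made of two reactions of a single class: each time, from left to right as drawn, a 1,3-dipolar cycloaddition of a nitrile oxide to an alkyne.

One thing is swapped between the two drawings: the hydrogen on C5 in the hydrogen member is a trifluoromethyl group in the trifluoromethyl member. The left-hand side of each reaction holds two molecules. One is the nitrile oxide, a three-atom chain with C5 triply bonded to N3 and O2 bonded to N3, with a formal plus charge on N3 and a formal minus charge on O2. The other is the same molecule in both members: a terminal alkyne, with C1 carrying its hydrogen and C8 carrying a methylene that leads to a para-methoxyphenyl ring. The right-hand side holds one molecule, with a five-membered ring made of O2, N3, C5, C8 and C1. That ring has two new bonds that the left-hand side lacks: C5-C8 forms and O2-C1 forms. No link between two atoms is gone outright: C5-N3 and C8-C1, triple on the left-hand side, are ring bonds on the right-hand side, and the formal charges on N3 and O2 are gone. The changed group stands directly on C5 on both sides, an atom whose bonds change. On the left-hand side, C5 is bonded to that group and N3 alone; on the right-hand side, it is a ring carbon bonded to that group, N3 and C8.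

Which member has the lower, that is the more negative, reaction energy is said only for differences above 1.0 kcal/mol; the four reaction energies are electronic energies, computed at B3LYP-D3(BJ)/def2-SVP; a reaction energy is, for both members, the difference between the separate, relaxed molecules of the two sides, left-hand side subtracted from right-hand side; structures are not part of the comparison: reactants and products are the gas-phase ones in both media. In the gas phase the hydrogen member shows a reaction energy of -81.3 kcal/mol, the trifluoromethyl member one of -88.0 kcal/mol: a difference of 6.7 kcal/mol, and the trifluoromethyl member lies lower. The hydrogen member's reaction energy in a conductor-like polarizable continuum model of toluene amounts to -80.3 kcal/mol, the trifluoromethyl member's to -87.9 kcal/mol: a difference of 7.6 kcal/mol, and the trifluoromethyl member lies lower. The difference, the trifluoromethyl member's reaction energy less the hydrogen member's, is what a formal exchange would cost or give: the trifluoromethyl member's reaction forwards together with the hydrogen member's backwards. The shifts from the gas phase to the conductor-like model of toluene are +1.0 kcal/mol (the hydrogen member) and +0.1 kcal/mol (the trifluoromethyl member); with its sign, the difference is -6.7 kcal/mol before and -7.6 kcal/mol after the change, 0.9 kcal/mol apart. The count for this class covers 245 pairs built from 172 reactions: the median sizes are 1.2 kcal/mol for the shift of a reaction energy and 0.2 kcal/mol for the change of a difference; in eight pairs out of ten the change stays at 0.4 kcal/mol or less; of 156 pairs with a lower member in the gas phase, that member is still the lower in the conductor-like model of toluene in 147, the other one in none, and the call is too close in 9; the pairs counted for the class include this pair. Looking ahead to the next pair of this class, the difference in the conductor-like model of toluene can be put equal to the one in the gas phase, a rule that is off by 0.4 kcal/mol or less eight times out of ten; the ranking is kept in 147 of 156 ranked pairs; for a single reaction energy the median shift is 1.2 kcal/mol: at least twice a difference's 0.2 kcal/mol; agreement between the two settings is counted; the accuracy of the continuum model is a separate matter. For this pair the rule is off by 0.9 kcal/mol, a miss outside the 0.4 kcal/mol that covers eight pairs in ten; in the gas phase as in the conductor-like model of toluene, the lower reaction energy belongs to the trifluoromethyl member.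

How often such an estimate holds was counted on some computed cases of the class; for further cases it may hold less often.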